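`CN(C)C(=O)[C@@]1(C)C[C@H:6]2[CH:2]=[N:8][C@@H:1]1[N:7]=[N:4]2>>CN(C)C(=O)[C@@]1(C)C[CH:6]=[CH:2][N:8]=[CH:1]1.[N:4]#[N:7]`

`CC1(C)C[C@@H:6]2[CH:2]=[N:8][C@H:1]1[N:7]=[N:4]2>>CC1(C)C[CH:6]=[CH:2][N:8]=[CH:1]1.[N:4]#[N:7]`

One class holds both reactions shown: taken from left to right as drawn, either one is a retro-Diels-Alder loss of dinitrogen from the bridged adduct of an azine and an alkene or allene.

Both the dimethylcarbamoyl member and the methyl member have one bicyclic skeleton on the left-hand side: the bridgehead carbons C6 and C1 are linked by three bridges, namely N4-N7 as an azo unit, N8-C2 as an imine unit, and a methylene carbon joined to a quaternary carbon. The methylene carbon is attached to C6, the quaternary carbon to C1. On the right-hand side of each reaction stand two molecules: a monocyclic six-membered ring and dinitrogen. The ring holds C1, N8, C2 and C6 along with the methylene and quaternary carbons; the dinitrogen consists of N4 and N7. The bonds C6-N4 and N7-C1 are gone from the right-hand side. N4-N7, a double bond on the left, is a triple bond on the right. C6-C2 rises to a double bond, as does C1-N8, while N8-C2 drops to a single bond. The changed group sits on the quaternary carbon: a dimethylcarbamoyl group in the dimethylcarbamoyl member, a methyl group in the methyl member, beside a methyl group common to both. On both sides that carbon is bonded to C1, which places the group next to an atom whose bonds change; the methylene carbon separates it from C6.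

The four reaction energies are electronic energies, computed for the gas phase; which member has the lower, that is the more negative, reaction energy is said only for differences above 1.0 kcal/mol; both reaction energies are defined alike: the difference between the separate, relaxed molecules of the two sides, with the left-hand side subtracted; the same structures, those optimised at B3LYP-D3(BJ)/def2-SVP, are used at both levels. The reaction energies at B3LYP-D3(BJ)/def2-SVP are -31.7 kcal/mol (the dimethylcarbamoyl member) and -30.3 kcal/mol (the methyl member), so that the dimethylcarbamoyl member lies 1.4 kcal/mol lower. For the reaction energy at ωB97M-V/def2-TZVP the calculation returns -35.2 kcal/mol for the dimethylcarbamoyl member and -33.8 kcal/mol for the methyl member; the difference comes to 1.4 kcal/mol, and the lower value belongs to the dimethylcarbamoyl member. Run the methyl member's reaction forwards and the dimethylcarbamoyl member's backwards, on paper: the energy of that exchange is the methyl member's reaction energy less the dimethylcarbamoyl member's. On going from B3LYP-D3(BJ)/def2-SVP to ωB97M-V/def2-TZVP the reaction energy of the dimethylcarbamoyl member shifts by -3.5 kcal/mol, the one of the methyl member by -3.5 kcal/mol; the difference is +1.4 kcal/mol both times: unchanged to the tenth. In this class, where 416 pairs of 385 reactions are counted, a reaction energy shifts by 3.1 kcal/mol in the median, a difference by 0.2 kcal/mol (sizes only); eight in ten differences change by 0.5 kcal/mol at most; for the 191 pairs that can be ranked at B3LYP-D3(BJ)/def2-SVP, the ranking at ωB97M-V/def2-TZVP is the same in 168, reversed in none and too close to call in 23; this pair was itself counted for the class. For one more pair from the class, take the difference at ωB97M-V/def2-TZVP to be its value at B3LYP-D3(BJ)/def2-SVP: within 0.5 kcal/mol of that value eight times out of ten; the lower member stays the lower in 168 of 191 pairs that can be ranked; single reaction energies are shifted at least twice as much, 3.1 kcal/mol against 0.2 kcal/mol in the median; the accuracy of either level is not what these counts test. The rule holds exactly here: the difference is the same to the tenth at both settings; at B3LYP-D3(BJ)/def2-SVP as at ωB97M-V/def2-TZVP, the lower reaction energy belongs to the dimethylcarbamoyl member.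

How often such an estimate holds was counted on some computed cases of the class; for further cases it may hold less often.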